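At what point of its path does the saddle point of the step `COc1cccc(/[CH:6]=[CH:8]/[CH2:1][SiH3:3])c1>>COc1cccc([C@H:6]([CH:8]=[CH2:1])[SiH3:3])c1` lie, and where does that point stand among the steps of its class?

The bond to be made is Si3-C6, and the bond to be broken is Si3-C1. Silicon changes its carbon partner, and the double bond of the three-carbon chain changes place: C1-C8 rises to a double bond, and C8-C6 drops to a single bond. As drawn, from left to right, this step is a 1,3-silyl shift of an allylsilane.

The answer starts from what stands on the reacting atoms, and the reactant is best read from the silicon end. Si3 carries three hydrogens and one carbon, C1. C1 is a methylene carbon, bonded to Si3 and to C8. C8 carries one hydrogen and is double-bonded to C6. C6 carries one hydrogen and a benzene ring. The double bond between C8 and C6 is drawn trans, with C1 and the ring on opposite sides of it. The ring has a methoxy group in the meta position to C6, so one ring carbon separates the carbon bearing the methoxy group from the carbon bonded to C6. The methoxy group therefore stands on the ring and on none of the reacting atoms.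

In the product, Si3 sits on C6 and still carries its three hydrogens. C6 now bears four different groups: a hydrogen, Si3, C8 and the ring. It is a stereocentre, drawn with one configuration, whereas the reactant has none. C8 carries one hydrogen and is double-bonded to C1, and C1 is now a terminal methylene carbon with two hydrogens. The three carbons C1, C8 and C6 are thus the same chain, read in the opposite direction. In the reactant the ring is bonded to a carbon of the double bond; in the product it is bonded to the carbon that holds silicon, and C6 stands between the ring and the double bond.

Energies are electronic, at B3LYP-D3(BJ)/def2-SVP in the gas phase, counted from the minimum at the reactant end of the path; how far a bond has come means the share made of its change in Wiberg bond order between the path's two ends. The step has a barrier of 48.2 kcal/mol and a reaction energy of +6.2 kcal/mol. The saddle point in numbers: Si3-C6 2.34 Å (bond order 0.24) and Si3-C1 2.41 Å (bond order 0.22). On the mean the two forming and breaking bonds have come 52% of their way at the saddle point; the 45 steps of its class computed alike show a median of 52%, eight of ten between 50% and 54%: this step lies inside that span. These steps split at their median reaction energy, +4.2 kcal/mol: the less uphill half has its saddle points at a median of 51%, the other half at 53%: in this class the bonds have come less far at the saddle points of the less uphill steps; this step is of the more uphill half. Its class beside two others computed alike, in the order of their median reaction energies; each gives that median and the median of how far the bonds have come at the saddle points: 88 steps of the kind an allylboration of an aldehyde: -35.9 kcal/mol, 38%; 195 steps of the kind a rearrangement of an isocyanide to a nitrile: -19.3 kcal/mol, 61%; this step's own class, 45 steps: +4.2 kcal/mol, 52%. Over the steps of this step's class the bond in Si3-C6's place is the further along at the saddle point in 0 of every 100, the one in Si3-C1's place in 100; in 0 the two are level or no call can be made; in this step Si3-C1 is the further along. In this step's class the bonds have come within 2 points of the class's median in eight of ten or more of the steps: so much to allow for on a next step of the class; less far the less uphill that next step is.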